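The bonds to be made and broken in `CC[N+:5](=[CH2:2])[O-:3].N#C/[CH:7]=[CH:8]\C#N>>CC[N:5]1[CH2:2][C@H:7](C#N)[C@H:8](C#N)[O:3]1` are the place to start. C2-C7 and O3-C8 form, and no bond on the drawing breaks outright. C2-N5 drops to a single bond, and C7-C8 drops to a single bond. The step drawn here, read from left to right, is a 1,3-dipolar cycloaddition of a nitrone to an alkene. The product holds a ring of five atoms, N5, C2, C7, C8 and O3, with a cyano group on each of C7 and C8 and the ethyl group on N5. At the saddle point the reacting atoms form a ring of five atoms, and the arrangement is exo. That saddle point and the minima on both sides were optimised at B3LYP-D3(BJ)/def2-SVP in gas phase, and each further level named below is a single point on those geometries.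

How high does the saddle point stand above the two starting molecules? How much energy separates them from the product? And how far do those two numbers differ from one level to the next? For the numbers that follow, energies are given in electronic energy at B3LYP-D3(BJ)/def2-SVP in the gas phase and a barrier is counted from the separated molecules, unless something else is named. At the level that found the structures, the step faces a 3.6 kcal/mol barrier at B3LYP-D3(BJ)/def2-SVP in the gas phase, in electronic energy, above the separated molecules. The step as a whole comes to a -24.4 kcal/mol reaction energy at B3LYP-D3(BJ)/def2-SVP in the gas phase, in electronic energy, between the separate, relaxed molecules of the two sides.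

Now the structures stay as they are and the energies are taken anew. Take the two levels that share a basis set, then the two that share another. The first of the pair gives the step a 10.2 kcal/mol barrier at B3LYP/6-31G(d)//B3LYP-D3(BJ)/def2-SVP in the gas phase, in electronic energy, above the separated molecules. The whole step then comes to a -19.7 kcal/mol reaction energy at B3LYP/6-31G(d)//B3LYP-D3(BJ)/def2-SVP in the gas phase, in electronic energy, between the separate, relaxed molecules of the two sides. From B3LYP-D3(BJ)/def2-SVP to B3LYP/6-31G(d)//B3LYP-D3(BJ)/def2-SVP the barrier, counted from the separated molecules, rises by 6.6 kcal/mol; both barriers are in electronic energy in the gas phase.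

The second of the pair gives the step a 3.7 kcal/mol barrier at M06-2X/6-31G(d)//B3LYP-D3(BJ)/def2-SVP in the gas phase, in electronic energy, above the separated molecules. For the whole step there is a -35.5 kcal/mol reaction energy at M06-2X/6-31G(d)//B3LYP-D3(BJ)/def2-SVP in the gas phase, in electronic energy, between the separate, relaxed molecules of the two sides. From B3LYP-D3(BJ)/def2-SVP to M06-2X/6-31G(d)//B3LYP-D3(BJ)/def2-SVP the barrier, counted from the separated molecules, moves by 0.1 kcal/mol: the two values count as about the same; both barriers are in electronic energy in the gas phase.

The next single point keeps the method of the last one and changes the basis set. The step now faces an 8.2 kcal/mol barrier at M06-2X/def2-TZVP//B3LYP-D3(BJ)/def2-SVP in the gas phase, in electronic energy, above the separated molecules. The whole step comes to a -28.8 kcal/mol reaction energy at M06-2X/def2-TZVP//B3LYP-D3(BJ)/def2-SVP in the gas phase, in electronic energy, between the separate, relaxed molecules of the two sides. From B3LYP-D3(BJ)/def2-SVP to M06-2X/def2-TZVP//B3LYP-D3(BJ)/def2-SVP the barrier, counted from the separated molecules, rises by 4.6 kcal/mol; both barriers are in electronic energy in the gas phase.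

One further method on that same basis set remains. It gives the step a 9.4 kcal/mol barrier at ωB97X-D/def2-TZVP//B3LYP-D3(BJ)/def2-SVP in the gas phase, in electronic energy, above the separated molecules. For the whole step it gives a -26.4 kcal/mol reaction energy at ωB97X-D/def2-TZVP//B3LYP-D3(BJ)/def2-SVP in the gas phase, in electronic energy, between the separate, relaxed molecules of the two sides. From B3LYP-D3(BJ)/def2-SVP to ωB97X-D/def2-TZVP//B3LYP-D3(BJ)/def2-SVP the barrier, counted from the separated molecules, rises by 5.8 kcal/mol; both barriers are in electronic energy in the gas phase.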